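`CC(C)O/[CH:8]=[CH:4]\[CH2:6][O:2][C:1]#[N:7]>>CC(C)O[C@@H:8]([CH:4]=[CH2:6])[N:7]=[C:1]=[O:2]`

`c1ccc(/[CH:8]=[CH:4]\[CH2:6][O:2][C:1]#[N:7])nc1>>c1ccc([C@@H:8]([N:7]=[C:1]=[O:2])[CH:4]=[CH2:6])nc1`

The pair shown is made of two reactions of a single class: each time, from left to right as drawn, a [3,3]-sigmatropic rearrangement of an allylic cyanate or thiocyanate to an isocyanate or isothiocyanate.

The two reactions differ at one position: the isopropoxy member has an isopropoxy group on C8 where the 2-pyridyl member has a 2-pyridyl ring, bonded through the ring carbon next to the ring nitrogen. On the left-hand side of each reaction stands an allylic cyanate: a three-carbon chain of C8, C4 and C6 with a double bond between C8 and C4, and at C6 the cyanate unit, in which O2 is bonded to C1 and C1 is bonded to N7 by a triple bond. On the right-hand side stands an isocyanate, with N7 on C8 and a terminal vinyl unit made of C4 and C6. In both members N7-C8 forms and O2-C6 breaks. C4-C8 drops to a single bond, C6-C4 rises to a double bond and C1-O2 rises to a double bond, while N7-C1, triple on the left-hand side, is double on the right-hand side. The changed group sits on C8 on both sides, directly on an atom whose bonds change: on the left-hand side C8 is a carbon of the double bond, with C4 between it and C6, and on the right-hand side C8 carries N7.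

Either member's reaction energy is a difference between the reactant and the product, each at its lowest located minimum: right-hand side less left-hand side; structures are not part of the comparison: reactants and products are those optimised at B3LYP-D3(BJ)/def2-SVP for both levels; the reaction energies compared are electronic ones, for the gas phase; lower means further towards the negative; at 1.0 kcal/mol or less apart, two reaction energies are too close to call.

The isopropoxy member has a reaction energy of -25.0 kcal/mol at B3LYP/def2-SVP, the 2-pyridyl member one of -24.6 kcal/mol; the two differ by 0.4 kcal/mol: too close to call.

At B3LYP-D3(BJ)/def2-SVP, -25.0 kcal/mol is computed as the reaction energy of the isopropoxy member, -26.4 kcal/mol as that of the 2-pyridyl member; the 2-pyridyl member's reaction energy is the lower of the two, by 1.4 kcal/mol.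

On paper, the 2-pyridyl member's reaction forwards and the isopropoxy member's backwards add up to an exchange, whose energy is the 2-pyridyl member's reaction energy less the isopropoxy member's.

The isopropoxy member's reaction energy shifts by 0.0 kcal/mol between B3LYP/def2-SVP and B3LYP-D3(BJ)/def2-SVP; the 2-pyridyl member's shifts by -1.8 kcal/mol; with its sign, the difference is +0.4 kcal/mol before and -1.4 kcal/mol after the change, 1.8 kcal/mol apart.

The count for this class covers 206 pairs built from 148 reactions: the median sizes are 1.0 kcal/mol for the shift of a reaction energy and 0.7 kcal/mol for the change of a difference; in eight pairs out of ten the change stays at 1.4 kcal/mol or less; a lower member is named at B3LYP/def2-SVP in 144 pairs; at B3LYP-D3(BJ)/def2-SVP that member stays lower in 125, gives way in none, and the call is too close in 19; this pair is one of the pairs counted for the class.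

If a further pair from the class is to be judged, take the difference at B3LYP-D3(BJ)/def2-SVP to be its value at B3LYP/def2-SVP: within 1.4 kcal/mol of that value eight times out of ten; the lower member stays the lower in 125 of 144 pairs that can be ranked; for a single reaction energy the median shift is 1.0 kcal/mol: above a difference's 0.7 kcal/mol, yet under twice that; agreement between the two settings is counted; the accuracy of either level is a separate matter.

Carried over unchanged, this pair's difference would be off by 1.8 kcal/mol, outside the 1.4 kcal/mol allowed; no ranking can be given at B3LYP/def2-SVP; at B3LYP-D3(BJ)/def2-SVP the 2-pyridyl member is the lower.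

How often such an estimate holds was counted on some computed cases of the class; for further cases it may hold less often.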